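Here is today's case, so look at it with me: `C1(=O)O[C@@H]([C@@H](O)c2ccc(OCC[CH:1]=[CH2:2])cc2)c2cc(OC)cc(OC)c12.C1CCC([C:8]#[N+:6][O-:5])CC1>>O[C@@H](c1ccc(cc1)OCC[C@H:1]1[O:5][N:6]=[C:8]([CH2:2]1)C1CCCCC1)[C@@H]1OC(c2c(cc(OC)cc12)OC)=O`.

What would you notice first? The forecaster judged the alkene to be unactivated. The forecaster was given the structures, the bonds that change, the method and what was asked, but no number. It reasoned that the lactone, the hydroxyl group and the dimethoxyarene should have almost no electronic effect on the reacting atoms.

Read left to right, the step is a cycloaddition of a nitrile oxide to a terminal alkene.

Read the labels with me. C1 and C2 are the alkene carbons of the butenyl ether chain, and C8, N6 and O5 make up the nitrile oxide unit. Between the two sides, the bonds C2-C8 and C1-O5 form.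

How long should those two contacts be at the saddle point? The forecaster expected an early, asynchronous transition state. It reasoned that C2-C8 should run ahead because the carbon end of the nitrile oxide has the larger frontier orbital coefficient. It also thought that the carbon-carbon bond should benefit from better overlap. The forecaster expected the forming bond to oxygen to stay noticeably longer. Alkyl substitution at C1 should stretch that contact slightly, if anything.

And the barrier? The forecaster reasoned from the parent-type reaction of a simple alkyl nitrile oxide with a terminal alkene. It thought that bending the nitrile oxide would cost energy, and that early bonding would partly repay that cost. Alkyl donation to the alkene was expected to help slightly. The forecaster concluded that dispersion between the two partners would bring the figure down further.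

Now for the calculation.

Both geometries and energies stem from OrbMol v2 (a neural network potential). The potential stands in for ωB97M-V/def2-TZVPD. Energies and geometries both carry a correction from a small network trained on related steps at the potential's target DFT level.

Keep this convention in mind: the scale is gas-phase electronic energy, from the separated molecules.

What separates the two sides? You have an energy of reaction of -52.8 kcal/mol between the isolated, relaxed molecules of both sides.

How high is the climb? The calculation finds a 10.0 kcal/mol barrier. The barrier comes from a single starting conformer.

The blind forecast of 11.0 kcal/mol for the barrier proved 1.0 kcal/mol too high.

Next, the bonds themselves. GFN2-xTB gave charges and Wiberg bond orders.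

How far have the new bonds come? The saddle point shows a C2-C8 bond order of 0.28 in the transition state and a C1-O5 bond order of 0.20.

Beside them you read a C2-C1 bond order of 1.68, a C8-N6 bond order of 2.10 and an N6-O5 bond order of 1.35.

Which way does charge go? The substrate has given up electron density at the saddle point, and the cyclohexyl nitrile oxide has taken up electron density at the saddle point.

What about lengths? For reference, the product has C2-C8 at 1.51 Å at the path's product end and C1-O5 measuring 1.44 Å at the path's product end.

Back at the saddle point, the optimised structure shows a C2-C8 separation of 2.17 Å in the transition structure.

The guess of 2.22 Å for C2-C8 ended up 0.05 Å too long.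

Next comes C1-O5 measuring 2.27 Å in the transition state, and the guess of 2.42 Å for C1-O5 was 0.15 Å too long.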